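Take the reaction as drawn, `CO[C:5]([O:6][CH2:3][C:9](C1CCCC1)=[CH2:8])=[S:7]>>CO[C:5](=[O:6])[S:7][CH2:8][C:9](C1CCCC1)=[CH2:3]`, and begin with what sits on and next to the reacting atoms. As drawn, from left to right, this step is a concerted [3,3] rearrangement of an O-allylic thiono compound to the S-allylic thiolo compound. What does C5 carry in the reactant? It carries a methoxy group, O6 and a double bond to S7. O6 is bonded to the methylene carbon C3, and C3 is joined to C9. C9 bears a cyclopentyl group, a ring of five carbons, and a double bond to the terminal methylene carbon C8. Which bonds change? S7-C8 forms and O6-C3 breaks. C5-O6 rises to a double bond, and S7-C5 drops to a single bond. On the carbon side, C3-C9 rises to a double bond, and C9-C8 drops to a single bond. Where do these atoms stand at the saddle point? There C3, O6, C5, S7, C8 and C9 form a ring of six atoms, a chair. What is new in the product? S7 now bears C8 as its new neighbour, and C3 is now the terminal methylene carbon. The geometries come from B3LYP-D3(BJ)/def2-SVP; the barriers, electronic energies in the gas phase, count from the reactant at its lowest located minimum. 25.7 kcal/mol at B3LYP-D3(BJ)/def2-SVP, 32.0 kcal/mol at ωB97M-V/def2-TZVP: this step's barrier moves by +6.3 kcal/mol between the two. The 201 steps of its class computed alike show +5.1 kcal/mol in the median for that change, eight of ten between +4.1 kcal/mol and +5.8 kcal/mol: this step lies over the upper end of that span. What to allow for on a next step of this class computed alike: 1.0 kcal/mol around the barrier at B3LYP-D3(BJ)/def2-SVP with the class's median added, as in eight of ten or more of these steps. Taken as it is, this step's barrier at B3LYP-D3(BJ)/def2-SVP misses the one at ωB97M-V/def2-TZVP by 6.3 kcal/mol; the sum with the median, 30.8 kcal/mol, is 1.2 kcal/mol off, outside the allowance. This step is itself among the 201 steps counted.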